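Question: for the rearrangement `CC(=O)O[C:1]([CH2:2][O:6][CH:4]=[CH2:9])=[CH2:8]>>CC(=O)O[C:1](=[CH2:2])[CH2:8][CH2:9][CH:4]=[O:6]`, describe the step from its structures and state how high its barrier comes out at each level applied to it.

Answer. Begin with the groups around the reacting atoms of `CC(=O)O[C:1]([CH2:2][O:6][CH:4]=[CH2:9])=[CH2:8]`. C1 carries an acetoxy group through oxygen, a double bond to the methylene carbon C8 and a single bond to the methylene carbon C2. C2 is bonded to the ether oxygen O6, and O6 is bonded to C4, which is doubly bonded to the terminal methylene carbon C9. The reactant is therefore an ether that joins an allyl unit and a vinyl unit, and the chain C8, C1, C2, O6, C4, C9 has a methylene carbon at each end.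

In the product `CC(=O)O[C:1](=[CH2:2])[CH2:8][CH2:9][CH:4]=[O:6]` these two ends are joined. C9-C8 forms. O6-C2 breaks. C4-O6 rises to a double bond, which gives an aldehyde group. C2-C1 rises to a double bond. C9-C4 drops to a single bond, and C1-C8 drops to a single bond. The acetoxy group stays on C1 throughout and takes no part in the bond changes.

At the saddle point the reacting atoms form a ring of six atoms, and its shape is a boat.

How high does this saddle point lie above the reactant, and by how much does the answer differ between the levels? A convention comes before any energy: barriers are counted from the reactant at its lowest located minimum; unless something else is named they are given in electronic energy, in the gas phase, at B3LYP-D3(BJ)/def2-SVP.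

For this boat saddle point, on the geometries optimised at B3LYP-D3(BJ)/def2-SVP, the saddle point's and those of the minima on both sides, the barrier in electronic energy above the reactant at its lowest located minimum in the gas phase comes to 32.1 kcal/mol at B3LYP-D3(BJ)/def2-SVP, 32.9 kcal/mol at B3LYP/6-31G(d) and 38.2 kcal/mol at M06-2X/6-311+G(d,p).

What is the shift for the level that has the same functional name as the level of the geometry? The comparison states that in electronic energy in the gas phase, the change from B3LYP-D3(BJ)/def2-SVP to B3LYP/6-31G(d)//B3LYP-D3(BJ)/def2-SVP moves the barrier, counted from the reactant at its lowest located minimum, by 0.8 kcal/mol, which counts as about the same (this shift includes the effect of dropping the dispersion correction).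

What is the shift for the remaining level? Here, in electronic energy in the gas phase, the change from B3LYP-D3(BJ)/def2-SVP to M06-2X/6-311+G(d,p)//B3LYP-D3(BJ)/def2-SVP raises the barrier, counted from the reactant at its lowest located minimum, by 6.1 kcal/mol.

What does each level give for the energy of the aldehyde product against the ether? The level of the geometry yields a reaction energy of -19.2 kcal/mol in electronic energy between the separate, relaxed molecules of the two sides at B3LYP-D3(BJ)/def2-SVP in the gas phase. The second level has a reaction energy of -18.3 kcal/mol in electronic energy between the separate, relaxed molecules of the two sides at B3LYP/6-31G(d)//B3LYP-D3(BJ)/def2-SVP in the gas phase. The third level returns a reaction energy of -17.7 kcal/mol in electronic energy between the separate, relaxed molecules of the two sides at M06-2X/6-311+G(d,p)//B3LYP-D3(BJ)/def2-SVP in the gas phase.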